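I start from the drawing: `c1c[cH:7][n:1][n:8][cH:2]1.C[C:9]#[C:5]Br>>C[c:9]1[cH:2]cc[cH:7][c:5]1Br.[N:8]#[N:1]`. The six-membered ring `c1c[cH:7][n:1][n:8][cH:2]1` holds two nitrogens side by side, N1 and N8, joined to each other. C7 is bonded to N1 and C2 to N8, and each of these two carbons carries one hydrogen and no other group. The other two ring carbons, between C2 and C7, carry one hydrogen each as well. The alkyne `C[C:9]#[C:5]Br` is short: C9 carries the methyl group, C5 carries the bromine, and the triple bond runs between them. Two bonds form, C2-C9 and C7-C5, so the methyl-bearing carbon ends up on C2 and the bromine-bearing carbon on C7. Two bonds break, C2-N8 and N1-C7, so N8 and N1 go off still joined to each other as `N#N`. What remains is the six-membered carbon ring `C[c:9]1[cH:2]cc[cH:7][c:5]1Br`, with the methyl group and the bromine on neighbouring carbons, C9 and C5.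

As drawn, from left to right, this step is a Diels-Alder reaction of a triazine or pyridazine with an alkyne in which dinitrogen leaves in the same kinetic step. From the saddle point the path followed at this level leads down to the aromatic ring and dinitrogen and passes the bicyclic adduct's geometry without stopping at a minimum.

Energies come in from here on. Energies are given in electronic energy at B3LYP-D3(BJ)/def2-SVP in the gas phase, unless something else is named, and a barrier is counted from the complex of the two partners. For the bonds, by bond order is meant the Wiberg bond order in the IAO basis, by charge the IAO charge.

Where does the transition state lie on the way from the two starting molecules to the new ring? The transition state lies at 15% of the stretch of the path in which the bonds change. In the calculation the climb to that saddle point comes out as a 34.2 kcal/mol barrier above the complex of the two partners, in electronic energy at B3LYP-D3(BJ)/def2-SVP in the gas phase. Beside it stands a 35.9 kcal/mol barrier above the complex of the two partners, in electronic energy at ωB97M-V/def2-TZVP//B3LYP-D3(BJ)/def2-SVP in the gas phase. How far have the bond changes come at that point? Judged by how far the bond changes have come at the transition state, 20% on average (under 40% early, over 60% late), the transition state is early; the per cent of the stretch says where it lies on the way, which is another measure. Of the two new bonds, which has come further at the transition state, C2-C9 or C7-C5? At the transition state, C7-C5 and C2-C9 are about equally far along. And of the two bonds that break, C2-N8 or N1-C7? At the transition state, N1-C7 and C2-N8 are about equally far along.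

Along the whole stretch, do the two new bonds move as a pair, and the two breaking bonds as well? Along the path C7-C5 and C2-C9 change together, and along the path N1-C7 and C2-N8 change together. Do the new bonds and the breaking bonds all change together, or one set after the other? Along the path C2-N8 lags behind C2-C9, and along the path N1-C7 lags behind C7-C5. The path runs in two stages through a single transition state, with no minimum between them. Where on that stretch do the new bonds reach the middle of their change? C7-C5 is half changed at 26% of the stretch of the path in which the bonds change, and C2-C9 is half changed at 29% of that stretch. And the bonds that break? C2-N8 is half changed at 67% of that stretch, and N1-C7 is half changed at 67% of that stretch.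

Now look at C2 and C7, the two carbons that carry both the old and the new bonds. At 50% of the stretch of the path in which the bonds change the electronic energy at B3LYP-D3(BJ)/def2-SVP in the gas phase is 15.4 kcal/mol below the complex of the two partners, with C2-C9 at 1.53 Å (bond order 0.98), C7-C5 at 1.51 Å (1.01), C2-N8 at 1.58 Å (0.85), N1-C7 at 1.58 Å (0.85). Look at N8 and N1 next, on the two bonds that tie them to the ring. At 99% of that stretch the energy is -70.0 kcal/mol, with C2-C9 at 1.42 Å (bond order 1.31), C7-C5 at 1.41 Å (1.33), C2-N8 at 2.38 Å (0.07), N1-C7 at 2.39 Å (0.07). From the point at 99% of that stretch the energy has 28.3 kcal/mol yet to fall to the minimum at the product end of the path. For the step as drawn, the calculation gives a reaction energy of -98.3 kcal/mol between the minima at the two ends of the path, in electronic energy at B3LYP-D3(BJ)/def2-SVP in the gas phase.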